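Let us put on the board what the forecaster could see: the two drawn structures, the list of bonds that change, and nothing numerical at all. The reactant is `C=[C:4]=[CH:2][N:5]=[CH2:6]`, an open chain, and the product is `C=[C:4]1[CH:2]=[N:5][CH2:6]1`, a ring of four atoms that carries a methylene group outside the ring on C4. Between the two drawings C6-C4 forms. C2-C4 drops to a single bond, C2-N5 rises to a double bond, and C6-N5 drops to a single bond. That much we can all read off the structures.

Now the reasoning toward a barrier. The forecaster reasoned that closing a small ring from an open conjugated chain would be costly in bent angles. It thought that the twisting needed to bring the methylene end of the imine over the central allene carbon would also destroy the conjugation of the chain at the transition state. The forecaster argued that the cumulated carbon should give back some of this cost, but that the relief would only partly offset it. The nitrogen was expected to polarise its methylene neighbour, and the forecaster judged that this would matter little for the height of the barrier. The barrier was therefore expected to be high.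

On the look of the transition state, the forecaster assumed that the closed ring would lie above the open chain in energy. It inferred that the transition state should then be late, and that the new bond should be fairly short there without being a full single bond.

Bond orders (Wiberg, IAO basis) and IAO charges are ours, at B3LYP-D3(BJ)/def2-SVP on the geometries of the RGD1 data set. The saddle point and the energies are that set's own: electronic energies at B3LYP-D3/TZVP in the gas phase, each side as the set optimised it. The set assigned the saddle point to this reaction with a trained classifier, and it reports no path followed from it at a DFT level.

We turn to the new bond, the one contact that closes the ring of four reacting atoms. The optimised saddle point has C6-C4 measuring 2.10 Å at the transition state. For that distance, the forecast of 2.12 Å for C6-C4 came out 0.02 Å too long, which counts as a hit. The same contact carries a bond order of 0.54 for C6-C4. Around the ring we then read a bond order of 1.40 for C2-C4, a bond order of 1.51 for C2-N5 and a bond order of 1.40 for C6-N5.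

Next the energies. The closure has a reaction energy of -2.6 kcal/mol. The forecaster's assumption that the closed ring would lie above the open chain does not hold at this level. Opening the ring again meets a reverse barrier above the product that comes to 37.2 kcal/mol. In the forward direction the calculation finds a 34.6 kcal/mol barrier above the reactant. The blind forecast of 36.0 kcal/mol for the barrier came out 1.4 kcal/mol too high, which counts as a hit.

What remains on the board is where the saddle point stands between the two drawings. On the share of the change: C6-C4 stands at 52% of its change in bond order at the transition state. As to its position, the blind forecast that the transition state would be late does not hold: this is a central transition state.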